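Notes to self on this step, starting from the drawing. One partner is the sulfine `[CH2:8]=[S+:6][O-:1]`, a chain of three atoms: a methylene end, C8, double-bonded to a positively charged sulfur, S6, which carries a negatively charged oxygen, O1. The other partner is the alkyne `C[C:4]#[C:7]c1c(F)c(F)c(F)c(F)c1F`, with a methyl group on C4 and a pentafluorophenyl ring on C7. Two of the ring's five fluorines sit on the ring carbons right next to the one joined to C7. The product side is a single molecule, `C[C:4]1=[C:7](c2c(F)c(F)c(F)c(F)c2F)[CH2:8][S:6][O:1]1`.

The step drawn here, read from left to right, is a 1,3-dipolar cycloaddition of a sulfine (a thiocarbonyl oxide) to an alkyne.

Two bonds form, one at each end of the three-atom chain. C8-C7 forms, which joins the methylene end to the alkyne carbon carrying the aryl ring. O1-C4 forms, which joins the oxygen to the alkyne carbon carrying the methyl group. C8-S6 drops to a single bond. C7-C4 is drawn as a triple bond in the alkyne and as a double bond in the product, where it is part of the new ring. That ring has five members: three carbons, one sulfur and one oxygen. The positive charge on S6 and the negative charge on O1 are both gone from the drawing of the product, which carries no formal charges. C8, a doubly bonded end on the left, is a saturated ring methylene on the right.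

For both reaction energies the reactant side's energy is taken off the product side's: a difference between the separate, relaxed molecules of the two sides; the class is one in which two molecules become one; energies, geometries and harmonic frequencies alike come from B3LYP-D3(BJ)/def2-SVP, gas phase; each species counts as an ideal gas at 1 atm, 298.15 K. The correction of this step is +18.3 kcal/mol: its reaction energy is -65.0 kcal/mol in electronic energy and -46.7 kcal/mol in free energy. The entropy term alone comes to +14.8 kcal/mol: the product is one molecule where two moved and turned freely, and that motion is now vibration; the rest of the correction, +3.5 kcal/mol, is zero-point energy and thermal enthalpy. Taking every class together, over 22,021 computed steps in which two molecules become one, none larger than 28 non-hydrogen atoms, the median of the corrections is +18.1 kcal/mol and four in five fall between +16.1 kcal/mol and +19.7 kcal/mol; so a step of no known class is estimated by its electronic reaction energy plus 18.1 kcal/mol, with 2.0 kcal/mol as the margin. That count is mostly of cycloadditions, though, and a whole class of any kind can lie outside its margin, often at about 15 kcal/mol. The 679 steps counted for this class have their median correction at +17.8 kcal/mol, and four in five of the corrections lie between +16.3 kcal/mol and +19.2 kcal/mol; this step lies inside that range. With the class known, add 17.8 kcal/mol to a further step's electronic reaction energy to get the one in free energy, with a margin of 1.5 kcal/mol, as far as that range reaches from the median; what the margin covers is the correction's spread, not the error of a reaction energy. This step by the coarser rule: -46.9 kcal/mol, against -46.7 kcal/mol from the calculation, a gap of 0.2 kcal/mol, inside that rule's margin of 2.0 kcal/mol. By the class's rule the estimate is -65.0 kcal/mol plus 17.8 kcal/mol, or -47.2 kcal/mol: a gap of 0.5 kcal/mol to the computed -46.7 kcal/mol, inside that rule's margin of 1.5 kcal/mol; here the coarser rule comes nearer. Oxidised sulfur needs a larger basis than def2-SVP. On the same geometries the more reliable ωB97M-V/def2-TZVP gives this step an electronic reaction energy of -52.9 kcal/mol.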